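Look first at what sits on the reacting atoms. In `Cl[C:3]#[N+:1][O-:8]` the carbon C3 carries a chlorine, and O8 is the oxygen with the formal negative charge at the other end, with N1 between them. In `C[C:6](C)=[CH:4]C=O` the carbon C6 bears two methyl groups, and C4 bears one hydrogen and the formyl group. What has to happen to reach `C[C:6]1(C)[C:3](Cl)=[N:1][O:8][C@H:4]1C=O`? C3-C6 forms and O8-C4 forms. The reacting atoms form a ring of five at the saddle point, and the formyl group there is s-cis to the reacting C4-C6 double bond.

How high would you put the climb from the drawings alone? A forecaster who saw only the structures reasoned that the formyl group should help the dipole carbon engage. It also expected a price for bringing C3, chlorine and all, onto a carbon that becomes quaternary. For the reaction energy the forecaster reasoned that two new sigma bonds paid for by two pi bonds should release a great deal. It thought that the quaternary centre, the eclipsed methyl groups and the lost conjugation of the enal would trim that release.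

Now to the energies, and a convention comes with them: unless something else is named, an energy here is an electronic energy at ωB97M-V/def2-TZVP on geometries from B3LYP-D3(BJ)/def2-SVP in the gas phase, and a barrier is counted from the separated molecules. For the saddle point the calculation finds a 10.2 kcal/mol barrier in electronic energy above the separated molecules at ωB97M-V/def2-TZVP//B3LYP-D3(BJ)/def2-SVP in the gas phase. On the height of that climb, the blind forecast of 16.0 kcal/mol for the barrier in electronic energy above the separated molecules at ωB97M-V/def2-TZVP//B3LYP-D3(BJ)/def2-SVP in the gas phase lies 5.8 kcal/mol over the calculated value. The blind forecast of -40.0 kcal/mol for the reaction energy in electronic energy between the separate, relaxed molecules of the two sides at ωB97M-V/def2-TZVP//B3LYP-D3(BJ)/def2-SVP in the gas phase lies 16.4 kcal/mol over the calculated value.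

Is that one barrier the only number you can quote for this saddle point? Walk through the kinds of energy with me. With the vibrations in their ground state, going from electronic energy to electronic energy with zero-point energy at B3LYP-D3(BJ)/def2-SVP in the gas phase raises the barrier, counted from the separated molecules, by 1.2 kcal/mol. Next, going from electronic energy to enthalpy at B3LYP-D3(BJ)/def2-SVP in the gas phase moves the barrier, counted from the separated molecules, by 0.0 kcal/mol, which counts as about the same. Then comes the free energy, where you get a 25.4 kcal/mol barrier in free energy (harmonic, 1 atm) above the separated molecules at ωB97M-V/def2-TZVP//B3LYP-D3(BJ)/def2-SVP in the gas phase.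

What is the treatment of low modes after Grimme? Each vibration's entropy is placed between that of a harmonic oscillator and that of a free rotor, closer to the rotor the softer the vibration, while zero-point energy and enthalpy stay harmonic. Treated that way, the same saddle point shows a 24.4 kcal/mol barrier in free energy (low modes after Grimme, 1 atm) above the separated molecules at ωB97M-V/def2-TZVP//B3LYP-D3(BJ)/def2-SVP in the gas phase. Change the standard state as well and you arrive at a 22.5 kcal/mol barrier in free energy (low modes after Grimme, 1 M) above the separated molecules at ωB97M-V/def2-TZVP//B3LYP-D3(BJ)/def2-SVP in the gas phase.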